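How does this ketone rearrange, and how high is the climb along the way?

Look at the structures as drawn: `CC(C)(C)[C:4](=O)[C:5]1(C)[CH:2]=[CH:6][CH:8]=[CH:1]1>>CC(C)(C)[C:4](=O)[C@@H:2]1[C:5](C)=[CH:1][CH:8]=[CH:6]1`. Start on the left. C5 is a ring carbon with two substituents, a methyl group and the acyl carbon C4. C4 carries the carbonyl oxygen and a tert-butyl group. The ring has five atoms. C2 and C1 are the two ring neighbours of C5, and C2 bears one hydrogen and a double bond to C6. On the right, C4 stands on C2, which keeps its hydrogen, and the methyl group stays on C5. So C4-C2 forms and C4-C5 breaks. Around the ring, C5-C1 and C6-C8 rise to a double bond, while C2-C6 and C8-C1 drop to a single bond.

The step drawn here, read from left to right, is a [1,5]-sigmatropic shift of an acyl group around a cyclopentadiene ring.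

From these structures alone, the forecaster expected this shift to be easy. The forecaster reasoned that the ring would keep C5 and C2 close together. It thought that an acyl group would be a good migrant, since its pi system could overlap with the diene during the move. The forecaster pictured C4 bridging C5 and C2 symmetrically at the saddle, so it expected C4-C5 and C4-C2 to change together. It judged that the energy released would be small, so it expected the transition state near the middle of the path. It concluded that the path would run in a single stage with no intermediate.

Now we can follow the path. For the numbers, the level is B3LYP-D3(BJ)/def2-SVP in the gas phase, the energies are given in electronic energy and a barrier is counted from the minimum at the reactant end of the path, unless something else is named. Also, the bond orders are of Wiberg's kind, in the IAO basis. Watch C4 and its distances to C2 and C5 in the calculation: the point at 2% of the stretch of the path in which the bonds change has an electronic energy at B3LYP-D3(BJ)/def2-SVP in the gas phase of 7.1 kcal/mol above the minimum at the reactant end of the path, with 2.26 Å for C4-C2 (bond order 0.08), 1.59 Å for C4-C5 (0.87).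

Where does the transition state lie? The transition state is reached at 49% of the stretch of the path in which the bonds change.

How far have the bond changes come there? The blind forecast that the transition state would be central holds: judged by how far the bond changes have come at the transition state, 49% on average (under 40% early, over 60% late), the transition state is central; the per cent of the stretch says where it lies on the way, which is another measure.

How high is that saddle? The calculation offers a barrier that comes to 26.7 kcal/mol in electronic energy above the minimum at the reactant end of the path at ωB97M-V/def2-TZVP//B3LYP-D3(BJ)/def2-SVP in the gas phase. Beside it stands a barrier that comes to 23.5 kcal/mol in electronic energy above the minimum at the reactant end of the path at B3LYP-D3(BJ)/def2-SVP in the gas phase. The blind forecast of 18.0 kcal/mol for the barrier in electronic energy above the minimum at the reactant end of the path at B3LYP-D3(BJ)/def2-SVP in the gas phase lies 5.5 kcal/mol under the calculated value.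

Each of the two bonds at C4 has its own mark on the path. C4-C2 is half changed at 52% of the stretch of the path in which the bonds change, and C4-C5 is half changed at 47% of that stretch. On the sequence of these two: the blind forecast that the two bonds would change together along the path is left without a verdict here. As for the shape of the path, the forecast that the path would run in one stage holds: along the path the bonds change in one stage.

Return now to C4 and its two distances among the computed points: the point at 97% of the stretch of the path in which the bonds change has an electronic energy at B3LYP-D3(BJ)/def2-SVP in the gas phase of 5.1 kcal/mol above the minimum at the reactant end of the path, with 1.57 Å for C4-C2 (bond order 0.89), 2.28 Å for C4-C5 (0.07). From the point at 97% of that stretch the energy has 10.0 kcal/mol yet to fall to the minimum at the product end of the path. The step has a reaction energy of -4.9 kcal/mol in electronic energy between the minima at the two ends of the path at B3LYP-D3(BJ)/def2-SVP in the gas phase.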